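`C/[CH:9]=[C:6](\O)[NH:7][C:2](=O)O`

Notes to self on this shift. The ring to keep in view has four atoms, C2, N7, C6 and C9, and it is the ring of the reacting atoms at the saddle point. The whole step is `C/[CH:9]=[C:6](\O)[NH:7][C:2](=O)O>>[H]/[N:7]=[C:6](\O)[CH:9](C)[C:2](=O)O`.

Reading the reactant `C/[CH:9]=[C:6](\O)[NH:7][C:2](=O)O`: N7 carries the carboxyl carbon C2 and is also bonded to C6. C6 holds a hydroxyl group and is drawn with a double bond to C9, which bears the methyl group. In the product `[H]/[N:7]=[C:6](\O)[CH:9](C)[C:2](=O)O` the carboxyl group sits on C9, and N7 keeps its hydrogen.

In terms of bonds: C2-C9 forms and N7-C2 breaks, so the carboxyl group moves from nitrogen to carbon across the C6 atom between them. N7-C6 rises to a double bond. C6-C9 drops to a single bond. One bond forms, one breaks, and two change order, all in the same step.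

The saddle point and the minima on both sides of it were optimised at B3LYP-D3(BJ)/def2-SVP. The other levels are single points on those structures.

Questions to carry along. How high is the barrier for pushing a carboxyl group through such a ring? What number does each of the other levels give for it? What does the dispersion term contribute?

Convention for everything below: the level is B3LYP-D3(BJ)/def2-SVP in the gas phase and the energies are given in electronic energy, unless something else is named; a barrier is counted from the minimum at the reactant end of the path.

Barriers: keeping the structures of the saddle point and of the minima on both sides as B3LYP-D3(BJ)/def2-SVP gave them, the barrier in electronic energy above the minimum at the reactant end of the path in the gas phase is 56.7 kcal/mol at B3LYP-D3(BJ)/def2-SVP, 56.8 kcal/mol at B3LYP/def2-SVP and 57.3 kcal/mol at M06-2X/def2-TZVP.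

Now the reaction energies, taken in the same order of levels. The geometry's own level yields a reaction energy of -7.4 kcal/mol in electronic energy between the minima at the two ends of the path at B3LYP-D3(BJ)/def2-SVP in the gas phase. With the dispersion term left out, the calculation finds a reaction energy of -6.6 kcal/mol in electronic energy between the minima at the two ends of the path at B3LYP/def2-SVP//B3LYP-D3(BJ)/def2-SVP in the gas phase. The third level comes out with a reaction energy of -6.8 kcal/mol in electronic energy between the minima at the two ends of the path at M06-2X/def2-TZVP//B3LYP-D3(BJ)/def2-SVP in the gas phase.

Then the shifts of the barrier against the geometry's own level. For the dispersion term, at B3LYP-D3(BJ)/def2-SVP, in electronic energy, the D3(BJ) dispersion term moves the barrier, counted from the minimum at the reactant end of the path, by 0.1 kcal/mol, which counts as about the same. For the remaining level, going from B3LYP-D3(BJ)/def2-SVP to M06-2X/def2-TZVP//B3LYP-D3(BJ)/def2-SVP, in electronic energy in the gas phase, moves the barrier, counted from the minimum at the reactant end of the path, by 0.6 kcal/mol, which counts as about the same.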